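Which groups stand on or next to the reacting atoms of this reaction? The drawing holds the answer: `COc1ccccc1[N:8]=[N+:7]=[N-:4].C[C:5]#[C:1]Br>>COc1ccccc1-[n:8]1[n:7][n:4][c:5](C)[c:1]1Br`. As drawn, from left to right, this step is a 1,3-dipolar cycloaddition of an azide to an alkyne.

What is the azide here? Its chain of three nitrogens, N8, N7 and N4, is attached to a benzene ring through N8. The ring carbon beside the one bearing N8 carries a methoxy group, which places that oxygen substituent next to the reacting end of the chain. N7 is the central nitrogen, drawn with a positive formal charge. N4 is the terminal nitrogen, drawn with a negative formal charge, and it bears no further group.

What is the alkyne? It is a chain of three carbons with a triple bond between C1 and C5. C1 carries a bromine atom, and C5 carries a methyl group.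

Which bonds form? Two bonds form, each linking one end of the azide chain to one end of the alkyne. N8-C1 joins the aryl-bearing nitrogen to the bromine-bearing carbon. N4-C5 joins the terminal nitrogen to the methyl-bearing carbon.

What is new in the product? A five-membered ring of three nitrogens and two carbons is new, and the formal charges of the azide are gone. Bromine now stands on the ring carbon bonded to the aryl-bearing nitrogen.

In this class two molecules meet at the saddle point; level, geometries and harmonic frequencies: B3LYP-D3(BJ)/def2-SVP, gas phase; both barriers count from the separated molecules. The energy that vibrations keep at absolute zero, the zero-point energy, differs between starting point and saddle point: that difference is added to the electronic barrier. A correction of +0.7 kcal/mol leads from this step's barrier of 14.7 kcal/mol in electronic energy to 15.4 kcal/mol with zero-point energy. Over 177 counted steps of the class: a median correction of +0.7 kcal/mol, +0.5 kcal/mol to +0.9 kcal/mol for four in five; this step's correction lies inside that range. With only the electronic barrier of a further step in hand: add 0.7 kcal/mol, keep 0.2 kcal/mol as margin; at least four of five counted steps lay inside. Applied here the rule yields 15.4 kcal/mol, the calculation 15.4 kcal/mol; that leaves 0.0 kcal/mol, which is inside the margin.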